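`COc1ccc([C:8]2=[CH:2][C:6](=O)[C:7]2(C)C)cc1`

Let's begin with the groups on this ring. C6 carries the carbonyl oxygen, C7 beside it carries two methyl groups, C8 carries an aryl ring with a methoxy group in the para position, and C2, between C8 and C6, carries a single hydrogen. Here is the reaction as drawn: `COc1ccc([C:8]2=[CH:2][C:6](=O)[C:7]2(C)C)cc1>>COc1ccc([C:8]([CH:2]=[C:6]=O)=[C:7](C)C)cc1`.

What do you have on the left? A cyclobutenone: a four-membered ring of C8, C2, C6 and C7, with a double bond between C8 and C2 and the carbonyl at C6. C7 is a quaternary carbon: it is bonded to C6, to C8 and to both methyl groups, and it bears no hydrogen.

And on the right? Count the rings: the four-membered ring is gone, and the aryl ring is the only one that remains. Which bond has been cut? Read the neighbours of C7 on each side of the arrow. On the left it is bonded to C6, on the right it is not, so C6-C7 breaks.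

Now walk round the other bonds. C2-C6 rises to a double bond, so C6 ends up with double bonds on both sides, one to C2 and one to its oxygen: that is a ketene. C7-C8 rises to a double bond, and the two methyl groups now stand on an alkene carbon. C2-C8 drops to a single bond. How many bonds form between atoms that were unconnected? None: one bond breaks and three others change their order.

What stays put? The aryl group is on C8 on both sides of the arrow, the methyl groups are on C7, the oxygen is on C6 and the hydrogen is on C2. The product is an open chain, with the ketene unit at one end, C2 joined to C8, and C7 with its two methyl groups at the other end.

Each number in a solvent rests on single points at the gas-phase geometries, in electronic energy at B3LYP-D3(BJ)/def2-SVP, and is set against the gas phase; the barrier is counted from the minimum at the reactant end of the path; up to 0.5 kcal/mol counts as about the same. The calculation gives this ring opening a barrier of 28.3 kcal/mol in the gas phase. In the conductor-like model acetonitrile raises the barrier by 2.4 kcal/mol and toluene raises it by 1.3 kcal/mol. In SMD acetonitrile raises the barrier by 2.5 kcal/mol and toluene raises it by 1.3 kcal/mol. The conductor-like model and SMD lie within 0.5 kcal/mol of each other in the barrier, for each solvent. Charges are IAO charges. The labelled atoms are C2, C6, C7 and C8, the carbons of the ring as drawn in the reactant: C6-C7 breaks, C2-C6 and C7-C8 each rise to a double bond, and C2-C8 drops to a single bond. Signs aside, the labelled atoms bear 0.13 e more charge at the transition state than at the reactant end of the path. In every 100 steps computed alike whose labelled atoms bear over 0.10 e more charge, signs aside, at the transition state, acetonitrile in the conductor-like model lowers the barrier in 62, raises it in 17 and leaves it about the same in 21: this step belongs to the 17 with the higher barrier; in SMD acetonitrile raises this step's barrier.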